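`CS[C:8](=[S:9])[O:6][c:4]1ccccc1C(F)F`

The ring carbon C4 carries O6, and the ring carbon next to C4 bears a difluoromethyl group. O6 is joined to C8, which holds S9 by a double bond and also bears a methylthio group. The reaction as drawn is `CS[C:8](=[S:9])[O:6][c:4]1ccccc1C(F)F>>CS[C:8]([S:9][c:4]1ccccc1C(F)F)=[O:6]`. The step drawn here, read from left to right, is a 1,3 shift of an aryl group from oxygen to sulfur in O-aryl thiono compounds. Across the step C4-S9 forms and C4-O6 breaks, while O6-C8 rises to a double bond and C8-S9 drops to a single bond.

How high is the saddle point between the two ends? What becomes of that height when the kind of energy is exchanged, and what when the level is exchanged on unchanged geometries? One saddle point can carry several correct numbers. Unless something else is named, an energy here is an electronic energy at ωB97M-V/def2-TZVP on geometries from B3LYP-D3(BJ)/def2-SVP in the gas phase and a barrier is counted from the reactant at its lowest located minimum.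

The bare electronic energy is the place to start, and here the step has a 41.1 kcal/mol barrier above the reactant at its lowest located minimum, in electronic energy at ωB97M-V/def2-TZVP//B3LYP-D3(BJ)/def2-SVP in the gas phase. With zero-point energy included, the calculation places the saddle point at a 39.4 kcal/mol barrier above the reactant at its lowest located minimum, in electronic energy with zero-point energy at ωB97M-V/def2-TZVP//B3LYP-D3(BJ)/def2-SVP in the gas phase. Enthalpy is the next kind, with a 39.3 kcal/mol barrier above the reactant at its lowest located minimum, in enthalpy at ωB97M-V/def2-TZVP//B3LYP-D3(BJ)/def2-SVP in the gas phase. The harmonic free energy comes out as a 39.8 kcal/mol barrier above the reactant at its lowest located minimum, in free energy (harmonic, 1 atm) at ωB97M-V/def2-TZVP//B3LYP-D3(BJ)/def2-SVP in the gas phase. The level of the geometries offers a direct comparison of these kinds: the barrier, counted from the reactant at its lowest located minimum, falls by 1.3 kcal/mol when free energy (harmonic, 1 atm) takes the place of electronic energy at B3LYP-D3(BJ)/def2-SVP in the gas phase. Treating the low modes after Grimme gives a 39.5 kcal/mol barrier above the reactant at its lowest located minimum, in free energy (low modes after Grimme, 1 atm) at ωB97M-V/def2-TZVP//B3LYP-D3(BJ)/def2-SVP in the gas phase.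

The standard state of a free energy for a dissolved species is the reference concentration to which that free energy is referred. In the harmonic treatment, that choice yields a 39.8 kcal/mol barrier above the reactant at its lowest located minimum, in free energy (harmonic, 1 M) at ωB97M-V/def2-TZVP//B3LYP-D3(BJ)/def2-SVP in the gas phase. With the low modes after Grimme, it yields a 39.5 kcal/mol barrier above the reactant at its lowest located minimum, in free energy (low modes after Grimme, 1 M) at ωB97M-V/def2-TZVP//B3LYP-D3(BJ)/def2-SVP in the gas phase.

Now the structures stay as they are and the level is exchanged. With the saddle point and the minima on both sides kept as optimised at B3LYP-D3(BJ)/def2-SVP, the barrier in electronic energy above the reactant at its lowest located minimum in the gas phase comes to 39.7 kcal/mol at B3LYP-D3(BJ)/def2-SVP, 39.2 kcal/mol at B3LYP/6-31G(d), 44.8 kcal/mol at M06-2X/6-31G(d), 38.3 kcal/mol at PBE0-D3(BJ)/def2-TZVP and 41.1 kcal/mol at ωB97M-V/def2-TZVP. Each alternative can then be set against the level of the geometries. Taken first, going from B3LYP-D3(BJ)/def2-SVP to B3LYP/6-31G(d)//B3LYP-D3(BJ)/def2-SVP, in electronic energy in the gas phase, moves the barrier, counted from the reactant at its lowest located minimum, by 0.5 kcal/mol: the two values count as about the same. Next, going from B3LYP-D3(BJ)/def2-SVP to M06-2X/6-31G(d)//B3LYP-D3(BJ)/def2-SVP, in electronic energy in the gas phase, raises the barrier, counted from the reactant at its lowest located minimum, by 5.1 kcal/mol. Finally, going from B3LYP-D3(BJ)/def2-SVP to PBE0-D3(BJ)/def2-TZVP//B3LYP-D3(BJ)/def2-SVP, in electronic energy in the gas phase, lowers the barrier, counted from the reactant at its lowest located minimum, by 1.4 kcal/mol.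

Where does the path end? In the product, C4 is bonded to S9, and O6 is bonded to C8 alone. The step has a reaction energy of -11.9 kcal/mol between the minima at the two ends of the path, in electronic energy at B3LYP-D3(BJ)/def2-SVP in the gas phase. The path closes with a reaction energy of -13.8 kcal/mol between the minima at the two ends of the path, in electronic energy at ωB97M-V/def2-TZVP//B3LYP-D3(BJ)/def2-SVP in the gas phase.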